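Both sides of this step hold the same atoms, joined by the same bonds, with every stereocentre as drawn: `[C@@H]([C@H:5](N)[C:4]([N:3]1[C@@H:1](CC2CCCCC2)c2nc(-c3ccccc3)cn2C[CH2:6]1)=[O:2])(O)C`. You asked what moves in this molecule, and the answer starts at the bond C4-N3. The motion is a rotation about the carbon-nitrogen bond in a tertiary amide. Read the drawing outward from that bond. C4 carries the carbonyl oxygen O2 and is bonded to C5, and C5 bears an amino group and a hydroxyethyl group. The group joined through C5-C4 turns as well. On the other end, N3 belongs to a six-membered ring fused to an imidazole. The energies and geometries come from OrbMol v2, a neural network potential. Inside that ring, N3 is bonded to C1 and C6. C1 carries a cyclohexylmethyl group and is bonded to an imidazole carbon. C6 is a methylene, linked through a second methylene to an imidazole nitrogen. A phenyl group sits on the imidazole carbon bonded to that ring's other nitrogen.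

The drawing leaves several things open. Which neighbour of N3 lies on the side of O2, and does that change? How far do the torsions travel? What happens to the bonds at C4 on the way over? Does N3 fold at the top?

The side of O2 is held by C6 in the starting form and by C1 in the final form. The torsion angle O2-C4-N3-C6 goes from about 0° through 68° at the top of the barrier to about 160°. The torsion O2-C4-N3-C1 is about -160° in the starting form, -63° at the top of the barrier and about 0° in the final form. At the top of the barrier both groups on N3 lean toward O2, one on each face of the carbonyl plane. Now turn to the bonds at the carbonyl carbon. C4-N3 is 1.37 Å in the starting form, 1.43 Å at the top of the barrier and 1.36 Å in the final form. C4-O2 is 1.21 Å at the top of the barrier, against 1.22 Å in the starting form and 1.23 Å in the final form. In the starting form C4-C5 is 1.53 Å, at the top of the barrier 1.52 Å, in the final form 1.53 Å. As for the nitrogen, the total of the bond angles around N3 is 357° in the starting form, about 340° at the top of the barrier and 357° in the final form. The potential stands in for ωB97M-V/def2-TZVPD. That leaves the energies of the whole turn. Gas-phase electronic energy is meant, counted from the starting minimum. The path from one form to the other crosses a saddle point 15.6 kcal/mol above the start. One initial conformer underlies the barrier. End minus start is 0.0 kcal/mol, too little to call one the lower. Just one of the two ways over the top was computed.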